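What could the forecaster see, and what was kept from it? It saw the open chain `C[C:3](C)=[N:1]/[N:6]=[N:2]/N`, the ring `C[C:3]1(C)[N:1]=[N:6][N:2]1N`, the list of bonds that change, and the method to be used. It saw no energy, no distance and no bond order.

The drawn structures already say what has to happen. C3 carries two methyl groups and is doubly bonded to N1. N1 is joined to N6, and N6 is doubly bonded to N2, which bears the amino group. In the product the C3-N2 bond forms. C3-N1 drops to a single bond, N6-N1 rises to a double bond, and N6-N2 drops to a single bond. The product is a ring of four atoms, three of them nitrogen.

From this the forecaster reasoned that the two ends of a conjugated chain of four atoms were being joined in an electrocyclic closure. It reasoned that the chain would have to twist out of conjugation on the way. The forecaster judged the small ring with its inner nitrogen-nitrogen double bond to be less stable than the open chain, so the step should cost energy. It thought that the lone pair of the amino group would stabilise the open form further. An energy-consuming closure, the forecaster argued, should have a transition state that looks like the ring, and it therefore expected a late one. The new bond was expected to be substantially developed there and its length short for a bond still forming. The barrier was expected to be high, since the forecaster thought that both the lost conjugation and the cost of the small ring would be paid on the climb.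

What has to be known first? How close the two ends have come at the saddle point, where the reacting atoms form a ring of four atoms. The optimised structure has a C3-N2 distance of 1.97 Å at the transition state, to be set beside a C3-N2 distance of 1.50 Å at the product end of the path. On that length, the blind forecast of 2.02 Å for C3-N2 at the transition state was 0.05 Å too long, which counts as a hit.

How far along are the bonds at that point? A convention is needed here: the bond orders are of Wiberg's kind, in the IAO basis and the charges are IAO charges, at B3LYP-D3(BJ)/def2-SVP. The new bond shows a bond order of 0.48 for C3-N2 at the transition state, and the carbon-nitrogen bond of the chain a bond order of 1.25 for C3-N1. The two nitrogen-nitrogen bonds show a bond order of 1.52 for N6-N1 and a bond order of 1.34 for N6-N2. C3-N2 has made 48% of its change in bond order. As to where the saddle point lies on the path, the blind forecast that the transition state would be late does not hold: the saddle point is central.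

How high is the climb? For the energies, barriers are counted from the minimum at the reactant end of the path; unless something else is named they are given in electronic energy, in the gas phase, at ωB97M-V/def2-TZVP//B3LYP-D3(BJ)/def2-SVP. Between chain and ring the calculation finds a 15.8 kcal/mol reaction energy in electronic energy between the minima at the two ends of the path at ωB97M-V/def2-TZVP//B3LYP-D3(BJ)/def2-SVP in the gas phase. The closure itself has a 36.8 kcal/mol barrier in electronic energy above the minimum at the reactant end of the path at ωB97M-V/def2-TZVP//B3LYP-D3(BJ)/def2-SVP in the gas phase. The blind forecast of 39.0 kcal/mol for the barrier in electronic energy above the minimum at the reactant end of the path at ωB97M-V/def2-TZVP//B3LYP-D3(BJ)/def2-SVP in the gas phase was 2.2 kcal/mol too high.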